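On seeing `C/[C:6](=[N:2]/N)[C:5](C)(O)[CH:4]=O` next to `C/[C:6]([N:2](N)[CH:4]=O)=[C:5](/C)O`, the forecaster thought of a shift of the formyl carbon C4 from carbon to nitrogen across the hydrazone. As drawn, the reactant carries the formyl group on C5, a carbon that also bears a methyl group and a hydroxyl group, and C5 is joined to C6, the carbon of the hydrazone. In the product the formyl group sits on N2. The N2-C4 bond forms and the C5-C4 bond breaks. The atoms N2, C6, C5 and C4 make up the ring of four atoms at the transition state.

The forecaster pictured the lone pair of N2 attacking C4 while the old bond to C5 stretched. It reasoned that the formyl carbon would for a moment be tied to both its old and its new partner. The forecaster argued that the hydroxyl group on C5 should help this carbon to let go, and that the amino group on N2 should make the nitrogen a keener nucleophile. Against these helps, the forecaster judged that a shift through so small a ring would be costly, and it expected a barrier to suit. The forecaster reasoned that making and breaking would be coupled and that the energy change of the step would not pull the saddle point toward either end. It therefore expected a central transition state. In the forecaster's view the breaking bond should be stretched clearly past its resting length, and the forming bond should stand somewhat closer than that.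

The geometry comes before the energy. The bond to be broken starts from a C5-C4 distance of 1.53 Å at the reactant end of the path, and the optimised saddle point has a C5-C4 distance of 2.24 Å at the transition state. On this stretch, the forecast of 2.05 Å for C5-C4 came out 0.19 Å too short. The new bond is headed for an N2-C4 distance of 1.38 Å at the product end of the path, and on the way there the saddle point shows an N2-C4 distance of 2.16 Å at the transition state. The forecast of 1.85 Å for N2-C4 came out 0.31 Å too short.

How far each bond has come is a question for the bond orders, and here charges are IAO charges and bond orders are Wiberg bond orders in the IAO basis, at B3LYP-D3(BJ)/def2-SVP. In the calculation C5-C4 stands at 79% of its change in bond order at the transition state, whereas N2-C4 stands at 19% of its change in bond order. C5-C4 is further along than N2-C4 at the transition state. The two bonds of the ring that only change their order show a bond order of 1.12 for C6-C5 at the transition state and a bond order of 1.11 for N2-C6. The nitrogen that receives the formyl group goes from a charge of -0.19 e on N2 at the reactant end of the path to a charge of -0.31 e on N2 at the transition state. The migrating carbon itself goes from a charge of 0.25 e on C4 at the reactant end of the path to a charge of 0.24 e on C4 at the transition state. For the pair of bonds as a whole, the two forming and breaking bonds have made 49% of their change in bond order on average. As to where the saddle point lies along the path, the blind forecast that the transition state would be central holds: this is a central transition state.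

What remains is the height of the climb. For the energies, barriers are counted from the minimum at the reactant end of the path; unless something else is named they are given in electronic energy, in the gas phase, at ωB97M-V/def2-TZVP//B3LYP-D3(BJ)/def2-SVP. Across the whole step the computed path has a -8.9 kcal/mol reaction energy in electronic energy between the minima at the two ends of the path at ωB97M-V/def2-TZVP//B3LYP-D3(BJ)/def2-SVP in the gas phase. The passage through the ring of four atoms costs a barrier in electronic energy above the minimum at the reactant end of the path at ωB97M-V/def2-TZVP//B3LYP-D3(BJ)/def2-SVP in the gas phase that comes to 59.4 kcal/mol. Set against this value, the blind forecast of 33.0 kcal/mol for the barrier in electronic energy above the minimum at the reactant end of the path at ωB97M-V/def2-TZVP//B3LYP-D3(BJ)/def2-SVP in the gas phase came out 26.4 kcal/mol too low.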